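Exam question: for the step below, what do the barrier and the reaction energy come to at each level of theory in use, and how far do the barriers differ from one level to the next?

Start with the two molecules on the left. In `FC(F)[CH2:5][OH:1]`, C5 carries the oxygen O1, the hydrogen H5, a second hydrogen and a difluoromethyl group, and O1 carries H1. In `FC(F)(F)c1cccc([CH:4]=[O:3])c1`, C4 is the carbonyl carbon: it is double-bonded to O3 and carries one hydrogen and a benzene ring, and that ring has a trifluoromethyl group in the meta position.

The whole step is drawn as `FC(F)[CH2:5][OH:1].FC(F)(F)c1cccc([CH:4]=[O:3])c1>>FC(F)[CH:5]=[O:1].FC(F)(F)c1cccc([CH2:4][OH:3])c1`.

Comparing the two sides, H5-C5 and O1-H1 break, while H5-C4 and H1-O3 form. C5-O1 rises to a double bond and C4-O3 drops to a single bond.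

The step drawn here, read from left to right, is an uncatalysed transfer of two hydrogens from an alcohol to a carbonyl group.

Two questions are open. How high is the pass between these two sides? And how much does its height differ from level to level?

The saddle point and the minima on both sides were optimised at B3LYP-D3(BJ)/def2-SVP, and every other level is a single point on those geometries.

What follows is electronic energy at B3LYP-D3(BJ)/def2-SVP in the gas phase, with each barrier counted from the separated molecules, wherever nothing else is named.

For the geometry's own level, the calculation finds a 24.7 kcal/mol barrier in electronic energy above the separated molecules at B3LYP-D3(BJ)/def2-SVP in the gas phase. The two sides of the step are separated by a reaction energy that comes to 11.8 kcal/mol in electronic energy between the separate, relaxed molecules of the two sides at B3LYP-D3(BJ)/def2-SVP in the gas phase.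

Now take the single points, one level after another. The first shares its basis set with the geometry's own level. Its answer for the pass is a 31.1 kcal/mol barrier in electronic energy above the separated molecules at B3LYP/def2-SVP//B3LYP-D3(BJ)/def2-SVP in the gas phase. For the two sides it has a reaction energy that comes to 12.0 kcal/mol in electronic energy between the separate, relaxed molecules of the two sides at B3LYP/def2-SVP//B3LYP-D3(BJ)/def2-SVP in the gas phase. Set against B3LYP-D3(BJ)/def2-SVP, B3LYP/def2-SVP//B3LYP-D3(BJ)/def2-SVP raises the barrier, counted from the separated molecules, by 6.4 kcal/mol; both barriers are in electronic energy in the gas phase.

The second single-point level brings another functional and another basis set. On the same structures, the step shows a 32.8 kcal/mol barrier in electronic energy above the separated molecules at ωB97X-D/def2-TZVP//B3LYP-D3(BJ)/def2-SVP in the gas phase. The two sides come out with a reaction energy that comes to 10.5 kcal/mol in electronic energy between the separate, relaxed molecules of the two sides at ωB97X-D/def2-TZVP//B3LYP-D3(BJ)/def2-SVP in the gas phase. Set against B3LYP-D3(BJ)/def2-SVP, ωB97X-D/def2-TZVP//B3LYP-D3(BJ)/def2-SVP raises the barrier, counted from the separated molecules, by 8.1 kcal/mol; both barriers are in electronic energy in the gas phase.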